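I start with what is drawn. The hydroxymethyl member is `C/[CH:1]=[CH:2]/[CH:9]=[CH:5]/CO.FC[CH:3]=[O:8]>>C[C@H:1]1[CH:2]=[CH:9][C@@H:5](CO)[O:8][C@H:3]1CF`. The methoxy member is `CO/[CH:5]=[CH:9]/[CH:2]=[CH:1]/C.FC[CH:3]=[O:8]>>CO[C@@H:5]1[CH:9]=[CH:2][C@H:1](C)[C@H:3](CF)[O:8]1`. Both dienes carry a methyl group on C1. Both meet the same aldehyde, `[O:8]=[CH:3]CF`, with a fluoromethyl group on its carbonyl carbon C3. Two bonds form: C1-C3 and C5-O8. C1-C2, C5-C9 and C3-O8 each drop to a single bond. C2-C9 rises to a double bond. I count the product ring: C1, C2, C9, C5, O8, C3, six atoms.

The one change sits on C5. C5 gains a bond in this reaction, the new one to O8. In the hydroxymethyl member a carbon of the group stands on C5. In the methoxy member the oxygen of the group stands on C5. I commit to that as the whole difference.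

The forecaster expected the methoxy member to have the lower barrier. It reasoned that the lone pair of the methoxy oxygen would conjugate directly with the diene. It argued that this oxygen would also stabilise charge developing at C5. The forecaster thought that the hydroxymethyl group would donate only weakly from one carbon away. It concluded that the gap between the two barriers would be clear.

Unless the sentence names something else, read every energy as electronic energy at ωB97M-V/def2-TZVP on geometries from B3LYP-D3(BJ)/def2-SVP in the gas phase and every barrier as measured from the separated molecules. The blind forecast that the methoxy member would have the lower barrier holds: the barrier in electronic energy above the separated molecules at ωB97M-V/def2-TZVP//B3LYP-D3(BJ)/def2-SVP in the gas phase for the hydroxymethyl member, 18.1 kcal/mol, is higher than that for the methoxy member, 15.8 kcal/mol. On the size of the gap, the blind forecast of 5.0 kcal/mol for the gap by which the methoxy member would lie below the other, both barriers taken in electronic energy above the separated molecules at ωB97M-V/def2-TZVP//B3LYP-D3(BJ)/def2-SVP in the gas phase, came out 2.7 kcal/mol too large.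

I now put the two members side by side. In the calculation, the barrier in electronic energy above the separated molecules at ωB97M-V/def2-TZVP//B3LYP-D3(BJ)/def2-SVP in the gas phase of the hydroxymethyl member lies 2.3 kcal/mol above that of the methoxy member.

Now each transition state, one bond at a time. The group stands on C5. The bond to ask about now is C5-O8. C5-O8 at the transition state of the hydroxymethyl member, 2.07 Å, is shorter than that bond at the transition state of the methoxy member, 2.14 Å. Then C1-C3, at the other end of the diene. C1-C3 at the transition state of the hydroxymethyl member, 2.03 Å, is longer than that bond at the transition state of the methoxy member, 1.99 Å.

Bond orders are Wiberg bond orders in the IAO basis, at B3LYP-D3(BJ)/def2-SVP. I want the share of change the two forming bonds have made. The mean share of their change in bond order that the two forming bonds have made at the transition state of the methoxy member, 38%, and that at the transition state of the hydroxymethyl member, 41%, are about the same. Inside the methoxy member I compare the two forming bonds. At the transition state of the methoxy member, C5-O8 is less advanced than C1-C3. How evenly do the bonds change across the pair? The synchronicity at the transition state of the hydroxymethyl member, 0.81, is larger than that at the transition state of the methoxy member, 0.69. And where on the path does each saddle point stand? The transition state of the methoxy member is early, and the transition state of the hydroxymethyl member is central.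

Where does each reaction end? In the calculation, the reaction energy in electronic energy between the separate, relaxed molecules of the two sides at ωB97M-V/def2-TZVP//B3LYP-D3(BJ)/def2-SVP in the gas phase for the methoxy member, -30.7 kcal/mol, and that for the hydroxymethyl member, -31.1 kcal/mol, are about the same.

Back to the barriers. Computed a second way, the barrier in electronic energy above the separated molecules at B3LYP-D3(BJ)/def2-SVP in the gas phase for the hydroxymethyl member, 11.3 kcal/mol, is higher than that for the methoxy member, 10.2 kcal/mol.

Does the C5-O8 distance at the transition state go along with the barrier here?

In this pair the lower barrier in electronic energy above the separated molecules at ωB97M-V/def2-TZVP//B3LYP-D3(BJ)/def2-SVP in the gas phase goes with the longer C5-O8 distance at the transition state.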